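Which bonds does the step `CO[CH:1]=[C:6]=O.CO[C:4](OC)=[CH2:5]>>CO[C@H:1]1[C:6](=O)[CH2:5][C:4]1(OC)OC` make and break, what sits at its reacting atoms, and where does the step stand in its class?

The step drawn here, read from left to right, is a [2+2] cycloaddition of a ketene with an alkene to a cyclobutanone.

C1-C4 and C6-C5 are the two bonds to make, and each joins an atom of one reactant to an atom of the other. C1-C6 drops to a single bond, and C5-C4 drops to a single bond. One reactant, `CO[CH:1]=[C:6]=O`, is methoxyketene: C1 carries one hydrogen and a methoxy group and is double-bonded to C6, and C6 is in turn double-bonded to oxygen, which makes a cumulated chain of three atoms. The other reactant, `[CH2:5]=[C:4](OC)OC`, is dimethoxyethene: both methoxy groups stand on C4, and C4 is double-bonded to C5, a methylene end with two hydrogens. The product, `CO[C@H:1]1[C:6](=O)[CH2:5][C:4]1(OC)OC`, has a ring of four atoms. In this ring, C1-C4 joins the two carbons that bear methoxy groups, and C6-C5 joins the carbonyl carbon to the methylene carbon. C1 is drawn with a defined configuration, and it is the one stereocentre of the product.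

The two levels differ in how the energy is computed, not in the structures: the geometries are those of B3LYP-D3(BJ)/def2-SVP; electronic energies in the gas phase are used throughout; by reaction energy is meant the difference between the separate, relaxed molecules of the two sides. This step's reaction energy reads -35.8 kcal/mol at B3LYP-D3(BJ)/def2-SVP and -28.3 kcal/mol at B3LYP-D3(BJ)/def2-TZVP; the shift is +7.5 kcal/mol. For this class (85 counted steps), shifts run from +5.6 kcal/mol to +7.1 kcal/mol in eight cases of ten, with a median of +6.3 kcal/mol; this step is among those counted and lies over that span. For a further step of this class, add 6.3 kcal/mol to its reaction energy at B3LYP-D3(BJ)/def2-SVP to estimate the one at B3LYP-D3(BJ)/def2-TZVP; 0.8 kcal/mol is the margin, as far as that span reaches from the median; it is the shift's spread that the margin measures: how near either level comes to the true value is another matter. Applied to this step, the rule turns -35.8 kcal/mol into -29.5 kcal/mol (plus 6.3 kcal/mol); at B3LYP-D3(BJ)/def2-TZVP the calculation gives -28.3 kcal/mol, 1.2 kcal/mol away, outside the margin. On the same geometries the more reliable ωB97M-V/def2-TZVP gives this step a reaction energy of -36.5 kcal/mol.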